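Let me set out what the forecaster could see, and what not. It had the two drawn structures, the list of bonds that change, the method and the question. It had no number from the calculation. I start from the same place.

The reactant is `C=[C:9]([C:7](N)=O)[C:4](N)=[O:3]`. C9 is an alkene carbon. It carries two amide groups, one through C7 and one through C4. O3 is the carbonyl oxygen on C4. The product is `C=[C:9]=[C:4](N)[O:3][C:7](N)=O`. I read off the changes. C7-C9 breaks. C7-O3 forms. So the amide carbon C7 leaves C9 and ends up on the oxygen of the neighbouring amide. C4-C9 rises to a double bond, which makes C9 the middle carbon of an allene. C4-O3 drops to a single bond. The reacting atoms are C9, C4, O3 and C7, and they close a ring of four atoms at the transition state.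

Now the reasoning from the structures alone. The forecaster pictured a shift of the whole carbamoyl group across that small ring. It reasoned that the migrating carbon would find poor orbital overlap on its way to the oxygen, so the barrier should be high. The forecaster thought that the amino group on C7 would ease the migration somewhat. It reasoned that the allene product should be less stable than the conjugated reactant, so the transition state should lie late. On the geometry, the forecaster expected the old carbon-carbon bond to be largely gone. It expected the new carbon-oxygen bond to be fairly well formed, though still longer than its final value.

That is the forecast. Now I go through the calculation, one item at a time.

I begin with the geometry of the saddle point. Is it a proper one? The optimised structure has a single imaginary frequency of 519i cm-1. I commit to that and move on to the bond that forms. In the saddle point I find C7-O3 measuring 1.65 Å at the transition state. On this distance, the forecast of 1.85 Å for C7-O3 came out 0.20 Å too long. For scale, the path ends with C7-O3 measuring 1.38 Å at the product end of the path.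

Next, the bond that breaks. The path starts with C7-C9 measuring 1.53 Å at the reactant end of the path. At the top of the path the structure has C7-C9 measuring 2.13 Å at the transition state. The forecast of 2.05 Å for C7-C9 came out 0.08 Å too short, which counts as a hit.

What moves in the imaginary mode? C7-C9 makes up 57% of the stretching of the two forming and breaking bonds in the imaginary mode. The other share is this: C7-O3 makes up 43% of the stretching of the two forming and breaking bonds in the imaginary mode.

Lengths are one measure. Bond orders are another, and I need a convention for them: by bond order is meant the Wiberg bond order in the IAO basis, by charge the IAO charge, at B3LYP-D3(BJ)/def2-SVP. With that fixed, the saddle point carries a C7-O3 bond order of 0.56 at the transition state and a C7-C9 bond order of 0.35. The two bonds that only change order come next, and I find a C4-C9 bond order of 1.20 and a C4-O3 bond order of 1.29.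

How far has each bond come? C7-O3 stands at 58% of its change in bond order. C7-C9 stands at 65% of its change in bond order. Over both, the two forming and breaking bonds have made 61% of their change in bond order on average. The calculation also assigns a synchronicity of 0.95 at the transition state, and along the path the bonds change in one stage. Where the saddle point sits on the path: the blind forecast that the transition state would be late holds: the transition state is late.

A quick look at the charges on the migrating carbon. I see C7 with a charge of 0.42 e at the reactant end of the path, then C7 with a charge of 0.54 e at the transition state. For the carbon it leaves, there is C9 with a charge of -0.10 e at the reactant end of the path, then C9 with a charge of -0.31 e at the transition state. For the oxygen it goes to, there is O3 with a charge of -0.49 e at the reactant end of the path, then O3 with a charge of -0.38 e at the transition state.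

Only the energies remain. I fix the convention before any of them: the level is ωB97M-V/def2-TZVP//B3LYP-D3(BJ)/def2-SVP in the gas phase and the energies are given in electronic energy, unless something else is named; a barrier is counted from the minimum at the reactant end of the path. I take the ends of the path before its top. The step has a reaction energy in electronic energy between the minima at the two ends of the path at ωB97M-V/def2-TZVP//B3LYP-D3(BJ)/def2-SVP in the gas phase that comes to 43.1 kcal/mol.

Now the height of the top. Two other methods were applied to the same geometries, so I note them on the way. One yields a 73.8 kcal/mol barrier in electronic energy above the minimum at the reactant end of the path at B3LYP-D3(BJ)/def2-SVP in the gas phase. Another yields a 75.1 kcal/mol barrier in electronic energy above the minimum at the reactant end of the path at M06-2X/def2-TZVP//B3LYP-D3(BJ)/def2-SVP in the gas phase. The value that the verdict refers to is a 73.9 kcal/mol barrier in electronic energy above the minimum at the reactant end of the path at ωB97M-V/def2-TZVP//B3LYP-D3(BJ)/def2-SVP in the gas phase. As to the height, the blind forecast of 55.0 kcal/mol for the barrier in electronic energy above the minimum at the reactant end of the path at ωB97M-V/def2-TZVP//B3LYP-D3(BJ)/def2-SVP in the gas phase came out 18.9 kcal/mol too low.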